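`[H]/N=C(N)/[C:8](=[N:9]/[H])[CH:3](N)[OH:4]`

C3 carries a hydroxyl group through O4, an amino group and one hydrogen, and it sits right next to C8, the imine carbon, which has a double bond to N9: `[H]/N=C(N)/[C:8](=[N:9]/[H])[CH:3](N)[OH:4]>>[H]/N=C(\N)[C:8]1([OH:4])[NH:9][CH:3]1N`. In this step, as in every member of its class, a carbon-nitrogen bond forms, a carbon-oxygen bond forms, a carbon-oxygen bond breaks and a carbon-nitrogen double bond becomes a single bond; the members are steps that start from one molecule, all from a public data set and recomputed here. Membership goes by the changing bonds and by which of them share an atom, not by what else the molecule bears; the largest member has 9 non-hydrogen atoms. The reactant is an open chain of three carbons: C3, C8 and the carbon of an amidine group that also sits on C8. That amidine group has an imine nitrogen and an amino group on its carbon. N9 carries one hydrogen and is bonded to C8. O4 carries one hydrogen as well. The hydroxyl oxygen O4 moves from C3 to C8: C3-O4 breaks and C8-O4 forms. N9 takes the place of O4 on C3: C3-N9 forms. C8-N9 drops to a single bond. At the saddle point, C3, O4, C8 and N9 make up a ring of four atoms. What is new in the product is an aziridine, a ring of three atoms made of C3, C8 and N9: C8 now bears the hydroxyl group and the amidine group, C3 bears the amino group and a hydrogen, and N9 bears its hydrogen. In this class one molecule passes through the saddle point; its barriers here are measured from the minimum at the reactant end of the path, at B3LYP-D3(BJ)/def2-SVP, gas phase, on that level's own geometries and harmonic frequencies. To the electronic barrier is added the change in zero-point energy, the energy that a molecule's vibrations keep even at absolute zero. This step's barrier: 50.2 kcal/mol in electronic energy, 47.0 kcal/mol with zero-point energy; the correction is -3.2 kcal/mol. 64 steps of the class are counted: their median correction is -2.2 kcal/mol, and four of five run from -3.2 kcal/mol to -1.3 kcal/mol; this step's correction lies at the lower end of that range. For a further step of the class: its electronic barrier less 2.2 kcal/mol, margin 1.0 kcal/mol: enough in at least four of five counted steps. 50.2 kcal/mol less 2.2 kcal/mol leaves 48.0 kcal/mol; computed: 47.0 kcal/mol; the gap, 1.0 kcal/mol, lies inside the margin.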